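Which bonds have to be made and broken between the labelled atoms of `COC(=O)[C:9]1=[C:3](C(=O)N(C)C)[C@@H:5]2O[C@H:7]1[CH:1]=[CH:8]2>>COC(=O)[c:9]1[c:3](C(=O)N(C)C)[cH:5]o[cH:7]1.[CH:8]#[CH:1]`? The step drawn here, read from left to right, is a retro-Diels-Alder loss of an alkyne from a 7-oxanorbornadiene to a furan.

Start with the reactant. What do you see in it? A six-membered carbon ring runs through C5, C3, C9, C7, C1 and C8, and one unlabelled oxygen atom links C5 and C7 across that ring. The oxygen thereby closes two five-membered rings as well: one runs through C3 and C9, the other through C8 and C1. C3-C9 and C1-C8 are the two carbon-carbon double bonds. What sits on each carbon? C3 bears the dimethylamide group and C9 bears the methyl ester group, each attached through its carbonyl carbon. C5 and C7 each bear one hydrogen and the oxygen. C1 and C8 each bear one hydrogen.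

Now, which bonds break? C5-C8 breaks, and C7-C1 breaks: two single bonds, each joining a carbon that bears the oxygen to a carbon of the C1-C8 double bond. Does a bond form between atoms that were apart in the reactant? None does. Everything else happens in bonds already drawn. C5-C3 rises to a double bond, and C9-C7 rises to a double bond. C3-C9 drops to a single bond. C1-C8 rises to a triple bond.

What do you have at the end? Two molecules. The five-membered ring of the oxygen, C5, C3, C9 and C7 is now the furan, and C1 and C8 are the two carbons of the alkyne, each with its one hydrogen. Where are the ester and the amide? On C9 and C3, as drawn in the reactant.

B3LYP-D3(BJ)/def2-SVP, gas phase, for energies, geometries and harmonic frequencies alike; in this class one molecule passes through the saddle point, and both barriers count from the reactant at its lowest located minimum. Zero-point energy is what a molecule's vibrations keep at absolute zero; a barrier takes in its change from starting point to saddle point. In electronic energy 37.9 kcal/mol, with zero-point energy 34.5 kcal/mol: this reaction's correction comes to -3.4 kcal/mol. Over 196 counted reactions of the class: a median of -2.9 kcal/mol, -3.4 kcal/mol to -2.3 kcal/mol for four in five. A margin of 0.6 kcal/mol around the electronic barrier less 2.9 kcal/mol took in at least four in five of these reactions: keep it for a further reaction. Here: 35.0 kcal/mol with the median correction, 34.5 kcal/mol by the calculation: 0.5 kcal/mol apart, inside the margin.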